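`C[Si](C)(C)O[C:6]1=[CH:9][CH:1]=[CH:8][CH2:4][S:2]1`

Start with what sits on the ring. The trimethylsilyloxy group stands on C6, and C6 is also bonded to the ring sulfur S2, so this one carbon carries both oxygen and sulfur. On the other side of S2 sits C4, a methylene carbon and the only saturated carbon of the ring. Going round, the ring has six members: S2, C4, C8, C1, C9 and C6.

The step as drawn is `C[Si](C)(C)O[C:6]1=[CH:9][CH:1]=[CH:8][CH2:4][S:2]1>>C[Si](C)(C)O[C:6](/[CH:9]=[CH:1]\[CH:8]=[CH2:4])=[S:2]`.

The step drawn here, read from left to right, is a six-electron ring opening of a 2H-thiopyran, in which the bond from sulfur to the saturated ring carbon breaks, to an open-chain thiocarbonyl compound with a cis middle double bond.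

Comparing the two sides of the arrow, S2-C4 breaks. S2-C6 rises to a double bond, and C4-C8 and C1-C9 each rise to a double bond as well. C8-C1 drops to a single bond, and C9-C6 drops to a single bond. The trimethylsilyloxy group stays on C6 on both sides of the arrow.

The drawing tells me which bonds change, but it puts no price on the change. How high is the barrier to this opening? How much does that figure depend on the level of theory? And where does the open chain stand against the ring?

The saddle point and the minima on both sides were optimised at B3LYP-D3(BJ)/def2-SVP, and each other level here is a single point on those geometries. The level is B3LYP-D3(BJ)/def2-SVP in the gas phase and the energies are given in electronic energy, unless something else is named; a barrier is counted from the reactant at its lowest located minimum.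

Take the basis set to begin with: in electronic energy in the gas phase, the change from B3LYP-D3(BJ)/def2-SVP to B3LYP-D3(BJ)/def2-TZVP//B3LYP-D3(BJ)/def2-SVP raises the barrier, counted from the reactant at its lowest located minimum, by 1.1 kcal/mol. With a change of functional on that basis set, in electronic energy in the gas phase, the change from B3LYP-D3(BJ)/def2-SVP to PBE0-D3(BJ)/def2-TZVP//B3LYP-D3(BJ)/def2-SVP raises the barrier, counted from the reactant at its lowest located minimum, by 5.2 kcal/mol. With a third functional on that basis set, in electronic energy in the gas phase, the change from B3LYP-D3(BJ)/def2-SVP to ωB97M-V/def2-TZVP//B3LYP-D3(BJ)/def2-SVP raises the barrier, counted from the reactant at its lowest located minimum, by 7.6 kcal/mol. Two further levels use one functional on two basis sets. On the first of these, in electronic energy in the gas phase, the change from B3LYP-D3(BJ)/def2-SVP to ωB97X-D/def2-SVP//B3LYP-D3(BJ)/def2-SVP raises the barrier, counted from the reactant at its lowest located minimum, by 5.7 kcal/mol. On the second, in electronic energy in the gas phase, the change from B3LYP-D3(BJ)/def2-SVP to ωB97X-D/def2-TZVP//B3LYP-D3(BJ)/def2-SVP raises the barrier, counted from the reactant at its lowest located minimum, by 7.2 kcal/mol.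

Now for the barriers themselves, in the same order. On the geometries optimised at B3LYP-D3(BJ)/def2-SVP, the saddle point's and those of the minima on both sides, the barrier in electronic energy above the reactant at its lowest located minimum in the gas phase comes to 18.8 kcal/mol at B3LYP-D3(BJ)/def2-SVP, 19.9 kcal/mol at B3LYP-D3(BJ)/def2-TZVP, 24.0 kcal/mol at PBE0-D3(BJ)/def2-TZVP, 26.4 kcal/mol at ωB97M-V/def2-TZVP, 24.5 kcal/mol at ωB97X-D/def2-SVP and 26.0 kcal/mol at ωB97X-D/def2-TZVP.

That leaves the question of the open chain against the ring. For the ring opening, the calculation puts a 1.3 kcal/mol reaction energy in electronic energy between the separate, relaxed molecules of the two sides at B3LYP-D3(BJ)/def2-SVP in the gas phase. Next in the same order stands a 2.2 kcal/mol reaction energy in electronic energy between the separate, relaxed molecules of the two sides at B3LYP-D3(BJ)/def2-TZVP//B3LYP-D3(BJ)/def2-SVP in the gas phase. Then come a 7.8 kcal/mol reaction energy in electronic energy between the separate, relaxed molecules of the two sides at PBE0-D3(BJ)/def2-TZVP//B3LYP-D3(BJ)/def2-SVP in the gas phase and a 7.0 kcal/mol reaction energy in electronic energy between the separate, relaxed molecules of the two sides at ωB97M-V/def2-TZVP//B3LYP-D3(BJ)/def2-SVP in the gas phase. The remaining two values are a 4.9 kcal/mol reaction energy in electronic energy between the separate, relaxed molecules of the two sides at ωB97X-D/def2-SVP//B3LYP-D3(BJ)/def2-SVP in the gas phase and a 6.0 kcal/mol reaction energy in electronic energy between the separate, relaxed molecules of the two sides at ωB97X-D/def2-TZVP//B3LYP-D3(BJ)/def2-SVP in the gas phase.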